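The reacting atoms and the groups beside them can be read from the labelled drawing: `CC(=O)OC[Se:4]C.C[C:9](=[O:5])[O:1][OH:7]>>CC(=O)OC[Se@:4](C)=[O:7].C[C:9]([OH:5])=[O:1]`. The step drawn here, read from left to right, is an oxidation of a selenide to the selenoxide by a peracid. On the left, `C[Se:4]COC(C)=O` is acetoxymethyl methyl selenide: Se4 carries a methyl group and a methylene carbon, and that methylene carbon bears the ester oxygen of the acetoxy group. Its partner `C[C:9](=[O:5])[O:1][OH:7]` is peracetic acid. Here C9 carries a methyl group, the carbonyl oxygen O5 and the peroxy oxygen O1, and O1 is joined to O7, which bears H7. On the right stand the selenoxide `CC(=O)OC[Se@:4](C)=[O:7]` and acetic acid `C[C:9](=[O:1])[OH:5]`. Two bonds are new on the product side, Se4-O7 and H7-O5, and two are gone, O7-H7 and O7-O1. O7 passes from O1 to Se4, and H7 passes from O7 to O5, which becomes the hydroxyl oxygen of the acid. In that acid O1 is the carbonyl oxygen: O1-C9 rises to a double bond, and C9-O5 drops to a single bond. Se4 in the selenoxide carries the methyl group, the acetoxymethyl group and O7, and it is drawn with a defined configuration. By reaction energy is meant the difference between the separate, relaxed molecules of the two sides; both levels are run on one set of geometries, from B3LYP-D3(BJ)/def2-SVP; the energies are electronic, in the gas phase. This step's reaction energy is -24.0 kcal/mol at B3LYP-D3(BJ)/def2-SVP and -28.2 kcal/mol at ωB97M-V/def2-TZVP: a shift of -4.2 kcal/mol. Over 47 counted steps of this class, shifts run from -6.0 kcal/mol to -3.7 kcal/mol in eight cases of ten, with a median of -5.1 kcal/mol; this step, one of those counted, lies inside that span. For a further step of this class, the estimate of the reaction energy at ωB97M-V/def2-TZVP is the value at B3LYP-D3(BJ)/def2-SVP less 5.1 kcal/mol, usually to within 1.4 kcal/mol, that span's farthest reach from its median; what the margin covers is the shift's spread among the counted steps, not the error of either level. For this step the rule yields -24.0 kcal/mol less 5.1 kcal/mol, that is -29.1 kcal/mol; at ωB97M-V/def2-TZVP the calculation gives -28.2 kcal/mol, a gap of 0.9 kcal/mol, inside the margin; without the median shift the two values lie 4.2 kcal/mol apart.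

How often such an estimate holds was counted on some computed cases of the class; for further cases it may hold less often.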